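`C[C:4]#[C:3][CH2:2][N@@+:9](C)(c1cccc([N+](=O)[O-])c1)[O-:8]`

What happens in this step, and what margin should I keep on the barrier of a further step of the same class?

Look first at the groups around the reacting atoms in the reactant. N9 bears a formal positive charge and four substituents: O8, which bears a formal negative charge; a methyl group; a phenyl ring with a nitro group in the meta position; and the methylene carbon C2. C2 is joined to the alkyne carbon C3, and C3 is triple-bonded to C4, which carries a methyl group. The reaction as drawn is `C[C:4]#[C:3][CH2:2][N@@+:9](C)(c1cccc([N+](=O)[O-])c1)[O-:8]>>C[C:4](=[C:3]=[CH2:2])[O:8][N:9](C)c1cccc([N+](=O)[O-])c1`. The step drawn here, read from left to right, is a [2,3] shift of propargylamine N-oxides to O-allenyl hydroxylamines.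

Now read the labels from one side of the arrow to the other. O8, N9, C2, C3 and C4 make a chain of five atoms. C4-O8 forms and joins the two ends of that chain. C2-N9 breaks and parts the methylene carbon from the nitrogen. C4-C3 drops to a double bond, and C3-C2 rises to a double bond. What is new in the product is an allene unit running through C4, C3 and C2, with C2 as its terminal methylene and C4 bearing the methyl group and O8. O8 is now a neutral oxygen bridging C4 and N9, and N9 is a neutral nitrogen with three substituents.

Both barriers start from the reactant at its lowest located minimum; B3LYP-D3(BJ)/def2-SVP, gas phase, is the level of geometries, harmonic frequencies and energies alike; in this class one molecule passes through the saddle point. Zero-point energy is what a molecule's vibrations keep at absolute zero; a barrier takes in its change from starting point to saddle point. This step's correction, -1.9 kcal/mol, is the barrier with zero-point energy, 11.3 kcal/mol, less the electronic barrier, 13.2 kcal/mol. The class is counted over 36 steps: their median correction is -1.7 kcal/mol, and four in five of them fall between -1.8 kcal/mol and -1.6 kcal/mol; the step told here lies under that range. With 1.7 kcal/mol taken off, the electronic barrier met the barrier with zero-point energy within 0.1 kcal/mol in at least four of five counted steps; the same serves for a further step of the class. Here: 13.2 kcal/mol less 1.7 kcal/mol leaves 11.5 kcal/mol, against 11.3 kcal/mol computed: 0.2 kcal/mol apart, outside the margin.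

How often such an estimate holds was counted on some computed cases of the class; for further cases it may hold less often.

This step's electronic barrier is better taken from ωB97M-V/def2-TZVP, which on the same geometries gives 20.7 kcal/mol.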